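`N#Cc1ccc([C:8](=[CH2:7])[N-:9][N+:4]#[C:2]c2ccccc2)cc1`

A phenyl ring sits on C2, and a second benzene ring, with a cyano group para to its bond to C8, sits on C8, as you can read from the drawing: `N#Cc1ccc([C:8](=[CH2:7])[N-:9][N+:4]#[C:2]c2ccccc2)cc1>>N#Cc1ccc([C:8]2=[N:9][N:4]=[C:2](c3ccccc3)[CH2:7]2)cc1`. The step drawn here, read from left to right, is a 1,5-electrocyclisation of an N-vinyl nitrile imine.

What do you have in the reactant? It is an open chain, and if you read along it from the methylene end you meet C7, C8, N9, N4 and C2. C7 bears two hydrogens and is joined to C8 by a double bond. C8 has two further neighbours, the cyanophenyl ring and N9, and it bears no hydrogen. N9 carries the formal negative charge and is bonded to C8 and N4. N4 carries the formal positive charge and is joined to C2 by a triple bond. C2 has one further neighbour, the phenyl ring.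

Which bonds change? The two ends of the chain meet, and C2-C7 forms. C8-C7 drops to a single bond, and N9-C8 rises to a double bond. C2-N4 is drawn as a triple bond in the reactant and as a double bond in the product. Does anything break away? No: no bond is marked to break, and the cyano group and both benzene rings stay as drawn.

What is new in the product? It carries no formal charges, and it has a five-membered ring of C2, C7, C8, N9 and N4, closed through C2-C7. C7, with both its hydrogens, now links C2 and C8, while C2 still bears the phenyl ring and C8 the cyanophenyl ring.

Both barriers are electronic energies in the gas phase, counted from the reactant at its lowest located minimum, on geometries from B3LYP-D3(BJ)/def2-SVP. This step's barrier reads 18.5 kcal/mol at B3LYP/def2-SVP and 16.7 kcal/mol at B3LYP-D3(BJ)/def2-SVP, a move by -1.8 kcal/mol. Eight of ten of the 52 steps of its class computed alike show a move between -2.0 kcal/mol and -1.2 kcal/mol, with a median of -1.8 kcal/mol: this step lies inside that span. In eight of ten or more of these steps the class's median, added to the barrier at B3LYP/def2-SVP, gave the barrier at B3LYP-D3(BJ)/def2-SVP to within 0.6 kcal/mol: on a next step of the class computed alike allow for that much. On this step itself 18.5 kcal/mol with the median added gives 16.7 kcal/mol, 0.0 kcal/mol from the 16.7 kcal/mol at B3LYP-D3(BJ)/def2-SVP: within that allowance; without the median added the miss is 1.8 kcal/mol; this step is itself among the 52 steps counted.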